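Which bonds have to be made here, and which broken, between the labelled atoms of `CC(=O)c1ccc(/[N:3]=[CH:1]/[C:5](C(F)(F)F)=[N+:9]=[N-:8])cc1>>CC(=O)c1ccc(-[n:3]2[cH:1][c:5](C(F)(F)F)[n:9][n:8]2)cc1`? As drawn, from left to right, this step is a ring closure of an alpha-diazoimine to a 1,2,3-triazole. On the left you have one open-chain molecule, with an imine and a diazo group in the same chain. What stands on the right? One molecule again, a triazole, and it holds a five-membered ring. Count the atoms on both sides and you find the same ones: the two molecules are isomers. Which bond is new? N3-N8 forms: the imine nitrogen N3 joins the terminal nitrogen N8 of the diazo group, and that one bond closes the ring. And what is gone? Nothing breaks: no bond between two labelled atoms is lost. Write the ring with localised bonds, and you can read three further changes off the drawing. N3-C1 drops to a single bond. C1-C5 rises to a double bond. C5-N9 drops to a single bond. What sits at the reacting atoms? On N3 sits a phenyl ring, with an acetyl group para to the nitrogen. C1 bears a hydrogen, and C5 bears a trifluoromethyl group. And the charges? The drawing of the reactant puts a formal positive charge on N9 and a formal negative charge on N8, and the drawing of the product has no formal charges. Geometries, harmonic frequencies and energies are all computed at B3LYP-D3(BJ)/def2-SVP in the gas phase; the class is one in which one molecule becomes another; the two reaction energies told here are taken between the minima at the two ends of the path, as the product side's energy less the reactant side's; the free energies refer to 298.15 K and to ideal gases at 1 atm each; by the entropy term is meant minus the temperature times the step's change of entropy: plus where entropy falls, minus where it rises. In electronic energy the reaction energy is -19.2 kcal/mol, in free energy -15.8 kcal/mol: this step's correction comes to +3.4 kcal/mol. This correction is made of +1.2 kcal/mol in zero-point energy and thermal enthalpy and +2.2 kcal/mol in the entropy term. Taking every class together, over 676 computed steps in which one molecule becomes another, none larger than 25 non-hydrogen atoms, +0.7 kcal/mol is the median correction, and from -1.7 kcal/mol to +3.7 kcal/mol lie four in five; where no class is known, the rule by the count of molecules adds nothing to the electronic reaction energy; keep a margin of 3.7 kcal/mol. Narrowed to this class (39 counted steps) the median correction is +3.4 kcal/mol and four in five fall between +2.9 kcal/mol and +3.9 kcal/mol; this step's own correction lies inside that range. To estimate the reaction energy in free energy of a further step of this class, add 3.4 kcal/mol to its electronic reaction energy and allow a margin of 0.5 kcal/mol, the greatest distance from the median inside that range; at least four in five of the counted steps lie within it; it is the correction's spread that the margin measures: how accurate the reaction energy is at this level is another matter. Worked on this step, the rule by the count of molecules keeps -19.2 kcal/mol; the calculation has -15.8 kcal/mol; the two lie 3.4 kcal/mol apart, inside the count's margin of 3.7 kcal/mol. With the class's median, -19.2 kcal/mol plus 3.4 kcal/mol, the estimate for this step, -15.8 kcal/mol, meets the computed value to the tenth; here the class's rule comes nearer.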